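`c1coc(-c2cc[n:8][c:5]([N:4]=[N+:2]=[N-:7])c2)c1`

Start with what sits where on the ring. The starting material is a pyridine with two substituents. The azide group hangs on C5, the ring carbon right next to the ring nitrogen N8. A furan ring sits on another ring carbon, and one unsubstituted ring carbon lies between that position and C5. The furan is bonded to none of the reacting atoms and is drawn the same on both sides. The azide chain runs from C5 through N4 and N2 to the terminal atom N7. As drawn, N2 carries a formal plus charge and N7 a formal minus charge, while N8 has only its two ring neighbours.

The step as drawn is `c1coc(-c2cc[n:8][c:5]([N:4]=[N+:2]=[N-:7])c2)c1>>c1coc(-c2cc[n:8]3[n:7][n:2][n:4][c:5]3c2)c1`.

The step drawn here, read from left to right, is an azide-tetrazole ring closure.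

Now compare the two sides atom by atom. The terminal N7 is bonded to N2 alone in the starting material and to N8 as well in the product, so N8-N7 forms. That is the one new bond in this step. No bond breaks outright: every link of the azide chain is still there on the right-hand side. C5-N4, N4-N2 and N2-N7 are present on both sides and change in order only. The product as drawn has a five-membered ring fused to the six-membered ring. The new ring is made of N8, N7, N2, N4 and C5, and the formal charges of the azide are gone from the drawing.

To follow the new bond along the way, note that the bond orders are of Wiberg's kind, in the IAO basis and the charges are IAO charges.

For anyone holding a bottle of this azide, the open questions are plain. Where on the path does the transition state lie? How far has N8-N7 come at that spot? How high is the climb? And where does the closed ring stand in energy against the open azide?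

For all the energies that come next, barriers are counted from the minimum at the reactant end of the path; unless something else is named they are given in electronic energy, in the gas phase, at B3LYP-D3(BJ)/def2-SVP.

The thing to watch is the gap between N7 and N8, the two atoms that end up bonded. At 3% of the stretch of the path in which the bonds change the electronic energy at B3LYP-D3(BJ)/def2-SVP in the gas phase is 14.3 kcal/mol above the minimum at the reactant end of the path, with N8-N7 at 2.44 Å (bond order 0.09).

Now go to the top of the climb. The transition state lies at 47% of the stretch of the path in which the bonds change. Look at the same gap there. At 47% of the stretch of the path in which the bonds change the electronic energy at B3LYP-D3(BJ)/def2-SVP in the gas phase is 20.5 kcal/mol above the minimum at the reactant end of the path, with N8-N7 at 1.98 Å (bond order 0.44). Judged by how far the bond changes have come, the transition state is early.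

Then turn to the new bond on its own account. N8-N7 is half changed at 60% of the stretch of the path in which the bonds change.

The height of the climb comes out as a 20.5 kcal/mol barrier in electronic energy above the minimum at the reactant end of the path at B3LYP-D3(BJ)/def2-SVP in the gas phase, and right beside it stands a 20.1 kcal/mol barrier in electronic energy above the minimum at the reactant end of the path at ωB97M-V/def2-TZVP//B3LYP-D3(BJ)/def2-SVP in the gas phase. The path has a single stage.

Then look at N7 and N8 once more, on the far side of the top. At 96% of the stretch of the path in which the bonds change the electronic energy at B3LYP-D3(BJ)/def2-SVP in the gas phase is 6.1 kcal/mol above the minimum at the reactant end of the path, with N8-N7 at 1.45 Å (bond order 1.08).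

The point at 96% of that stretch is not the path's end: its energy stands 4.9 kcal/mol above the minimum at the product end of the path. The calculation puts the step at a 1.2 kcal/mol reaction energy in electronic energy between the minima at the two ends of the path at B3LYP-D3(BJ)/def2-SVP in the gas phase. B3LYP-D3(BJ)/def2-SVP puts this step's reaction energy too high: on the same geometries ωB97M-V/def2-TZVP gives -4.1 kcal/mol. In electronic energy the step is therefore downhill, not uphill.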